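In `Br[C:9]#[N+:2][O-:4].C1C[CH:8]=[C:7](C2OCCO2)C1>>Br[C:9]1=[N:2][O:4][C@@:7]2(C3OCCO3)CCC[C@@H:8]12`, two bonds have to be made, C9-C8 and O4-C7. C9 carries the bromine and is drawn with a triple bond to N2, which bears O4; on the right-hand side the C9-N2 link is drawn double. C8 and C7 are the two alkene carbons of the carbocycle. Their link is drawn double on the left and single on the right, and C7 also carries a ring of two oxygens and three carbons. C9, N2, O4, C7 and C8 make up the new ring of the product, five atoms in all, and this ring shares the C8-C7 link with the carbocycle.

As drawn, from left to right, this step is a 1,3-dipolar cycloaddition of a nitrile oxide to an alkene.

The saddle point and the minima on both sides were optimised at B3LYP-D3(BJ)/def2-SVP in gas phase, and at the saddle point the reacting atoms form a ring of five atoms. Every other level discussed here is a single point on those structures. This case can therefore speak to this one saddle point and to nothing beyond it. Two questions stand open. How high is the saddle point above the separated molecules at each level? And what reaction energy does each level give for the step?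

Here the level is B3LYP-D3(BJ)/def2-SVP in the gas phase, energies are told in electronic energy and a barrier is measured from the separated molecules, save where something else is named. For the saddle point, the calculation finds a barrier of 2.6 kcal/mol in electronic energy above the separated molecules at B3LYP-D3(BJ)/def2-SVP in the gas phase. For the step as a whole, the optimised minima give a -58.6 kcal/mol reaction energy in electronic energy between the separate, relaxed molecules of the two sides at B3LYP-D3(BJ)/def2-SVP in the gas phase.

Now the first of the single-point levels. Its energy for the saddle point comes out as a barrier of 11.0 kcal/mol in electronic energy above the separated molecules at M06-2X/def2-TZVP//B3LYP-D3(BJ)/def2-SVP in the gas phase. Between the two sides, it yields a -61.0 kcal/mol reaction energy in electronic energy between the separate, relaxed molecules of the two sides at M06-2X/def2-TZVP//B3LYP-D3(BJ)/def2-SVP in the gas phase. Set against the level of the optimisation, in electronic energy in the gas phase, the change from B3LYP-D3(BJ)/def2-SVP to M06-2X/def2-TZVP//B3LYP-D3(BJ)/def2-SVP raises the barrier, counted from the separated molecules, by 8.4 kcal/mol.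

The second single-point level remains. Its energy for the saddle point comes out as a barrier of 10.2 kcal/mol in electronic energy above the separated molecules at ωB97X-D/def2-TZVP//B3LYP-D3(BJ)/def2-SVP in the gas phase. Between the two sides, it yields a -59.2 kcal/mol reaction energy in electronic energy between the separate, relaxed molecules of the two sides at ωB97X-D/def2-TZVP//B3LYP-D3(BJ)/def2-SVP in the gas phase. Set against the level of the optimisation, in electronic energy in the gas phase, the change from B3LYP-D3(BJ)/def2-SVP to ωB97X-D/def2-TZVP//B3LYP-D3(BJ)/def2-SVP raises the barrier, counted from the separated molecules, by 7.6 kcal/mol.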